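At the reactant end of the path there are two separate molecules and every bond stands as drawn. The small partner is ethene, `[CH2:4]=[CH2:8]`, with its two methylene carbons C4 and C8. The other is `[H]/N=C/[C:7](=[C:2]=N)[CH3:1]`. In it the central carbon C7 carries three things: a methyl group at C1, one hydrogen of which is H1; a cumulated carbon C2, doubly bonded to C7 on one side and to nitrogen on the other; and an imine arm that is drawn the same way on both sides of the equation. The product is `[H]/N=C/[C:7](/[C:2](=N\[H])[CH2:8][CH3:4])=[CH2:1]`.

Comparing the two sides gives the bookkeeping. C8-C2 forms and ties the ethene to the cumulated carbon. C4-H1 forms, so the other ethene carbon ends as the methyl end of an ethyl group. C1-H1 breaks. C7-C1 rises to a double bond, C2-C7 drops to a single bond, and C8-C4 drops to a single bond. The atoms C1, H1, C4, C8, C2 and C7 are then linked around in a closed loop, and the reacting atoms form a ring of six atoms at the transition state.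

The drawing leaves several matters open. Do the six changes belong to a single event or are they spread over separate phases? Where on the path does the transition state lie? Which of the changing bonds has come further there, the carbon-carbon bond or the two bonds to the migrating hydrogen? How high is the barrier?

Two conventions are needed for what comes next. For the energies, barriers are counted from the complex of the two partners; unless something else is named they are given in electronic energy, in the gas phase, at B3LYP-D3(BJ)/def2-SVP. For the bonding, the bond orders are of Wiberg's kind, in the IAO basis and the charges are IAO charges.

The place to look on the way up is the pair of contacts that the ethene makes, C8 toward C2 and C4 toward H1, beside the methyl bond that still holds H1. The calculation gives that at 25% of the stretch of the path in which the bonds change the electronic energy at B3LYP-D3(BJ)/def2-SVP in the gas phase is 24.9 kcal/mol above the complex of the two partners, with C4-H1 at 1.85 Å (bond order 0.09), C8-C2 at 2.19 Å (0.20), C1-H1 at 1.13 Å (0.84).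

On the question of phases, the calculation finds that along the path the bonds change in one stage. As for the saddle point, the transition state lies at 49% of the stretch of the path in which the bonds change, and judged by how far the bond changes have come, the transition state is early. The comparison of the bonds there can be made for the carbon-carbon bond against each bond to hydrogen: at the transition state, C8-C2 is further along than C4-H1, and at the transition state, C8-C2 is further along than C1-H1.

The height of the saddle point comes out of the calculation as a barrier of 31.9 kcal/mol in electronic energy above the complex of the two partners at B3LYP-D3(BJ)/def2-SVP in the gas phase. A single-point treatment on the same geometries gives a barrier of 39.0 kcal/mol in electronic energy above the complex of the two partners at ωB97M-V/def2-TZVP//B3LYP-D3(BJ)/def2-SVP in the gas phase.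

What remains is the product end, where the thing to inspect is the ethyl chain now attached at C2 and the distance of H1 from its former carbon C1. The calculation gives that at 98% of the stretch of the path in which the bonds change the electronic energy at B3LYP-D3(BJ)/def2-SVP in the gas phase is -6.9 kcal/mol above the complex of the two partners, with C4-H1 at 1.09 Å (bond order 0.91), C8-C2 at 1.61 Å (0.94), C1-H1 at 1.87 Å (0.05).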